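In `[H]/[N:7]=[N+:1](/CN)[CH2-:9]`, N1 carries an aminomethyl group and the methylene end C9, and a double bond joins it to N7, which bears a single hydrogen. As drawn, N1 has a formal positive charge and C9 a formal negative one. In the partner `C=[CH:4]C`, C4 carries a methyl group and the hydrogen H4, and it has a double bond to a methylene end. The product is `C=[C:4](C)[NH:7][N:1](CN)[CH3:9]`. Comparing the two sides, H4 has moved from C4 to C9, and C9 is now a methyl group on N1. N7 now carries C4, and C4 still has its methyl group and its double bond. Two bonds form, C9-H4 and N7-C4, and one breaks, C4-H4, while N1-N7 drops to a single bond.

The saddle point and the minima on both sides were optimised at B3LYP-D3(BJ)/def2-SVP, and at that saddle point the reacting atoms form a ring of five atoms. Every other level discussed here is a single point on those geometries. How high is the barrier of this step, and by how much does the number differ from one level to the next? The discussion is confined to this one saddle point. What follows is electronic energy at B3LYP-D3(BJ)/def2-SVP in the gas phase wherever nothing else is named, with each barrier counted from the separated molecules. On that basis, the step carries a 32.5 kcal/mol barrier in electronic energy above the separated molecules at B3LYP-D3(BJ)/def2-SVP in the gas phase.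

Single points with B3LYP/def2-SVP give a 38.8 kcal/mol barrier in electronic energy above the separated molecules at B3LYP/def2-SVP//B3LYP-D3(BJ)/def2-SVP in the gas phase. Set against B3LYP-D3(BJ)/def2-SVP, B3LYP/def2-SVP//B3LYP-D3(BJ)/def2-SVP raises the barrier, counted from the separated molecules, by 6.2 kcal/mol, both in electronic energy in the gas phase. The same saddle point, taken to M06-2X/def2-TZVP, comes out with a 38.9 kcal/mol barrier in electronic energy above the separated molecules at M06-2X/def2-TZVP//B3LYP-D3(BJ)/def2-SVP in the gas phase. Set against B3LYP-D3(BJ)/def2-SVP, M06-2X/def2-TZVP//B3LYP-D3(BJ)/def2-SVP raises the barrier, counted from the separated molecules, by 6.4 kcal/mol, both in electronic energy in the gas phase. The remaining level, ωB97M-V/def2-TZVP, yields a 38.2 kcal/mol barrier in electronic energy above the separated molecules at ωB97M-V/def2-TZVP//B3LYP-D3(BJ)/def2-SVP in the gas phase. Set against B3LYP-D3(BJ)/def2-SVP, ωB97M-V/def2-TZVP//B3LYP-D3(BJ)/def2-SVP raises the barrier, counted from the separated molecules, by 5.7 kcal/mol, both in electronic energy in the gas phase.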